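Let us start at the reactant end, where you have two separate molecules and every bond is still as drawn. One is `Br[C:8](=[CH2:3])[CH:1]=[O:7]`, the other is `CCO[CH:2]=[CH2:5]`. Look at what each of them offers. In the bromo compound, the methylene carbon C3 is doubly bonded to C8, C8 carries the bromine and is singly bonded to C1, and C1 is doubly bonded to O7. That is a chain of four atoms with two double bonds. In the vinyl ether, C5 is the methylene end and C2 is the carbon that bears the ethoxy group.

Now look at the product, `CCO[C@@H:2]1[O:7][CH:1]=[C:8](Br)[CH2:3][CH2:5]1`. What has to happen to get there? Two bonds form: C3-C5 is a new bond between the two methylene carbons, and O7-C2 is a new bond from the carbonyl oxygen to the carbon bearing the ethoxy group. Inside the four-atom chain, C3-C8 drops to a single bond, C8-C1 rises to a double bond, and C1-O7 drops to a single bond. In the vinyl ether, C5-C2 drops to a single bond. At the transition state the reacting atoms form a ring of six atoms, and the arrangement is endo.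

So you have questions to carry along the path. Do the two new bonds close side by side, or one after the other? Where on the path does the transition state lie? How high is the barrier?

Two conventions, and then we walk. For anything said about how far a bond has come, bond orders are Wiberg bond orders in the IAO basis. For the energies, what follows is electronic energy at B3LYP-D3(BJ)/def2-SVP in the gas phase wherever nothing else is named, with each barrier counted from the complex of the two partners.

Watch the two gaps that must close, the carbon-carbon one and the oxygen-carbon one. On the way up, at 26% of the stretch of the path in which the bonds change the electronic energy at B3LYP-D3(BJ)/def2-SVP in the gas phase is 11.2 kcal/mol above the complex of the two partners, with C3-C5 at 2.08 Å (bond order 0.38), O7-C2 at 2.65 Å (0.09).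

Where is the top? In the calculation, the transition state lies at 33% of the stretch of the path in which the bonds change. The height of that top comes out as a 12.2 kcal/mol barrier in electronic energy above the complex of the two partners at B3LYP-D3(BJ)/def2-SVP in the gas phase. On the same geometries, the second method gives a 17.4 kcal/mol barrier in electronic energy above the complex of the two partners at ωB97M-V/def2-TZVP//B3LYP-D3(BJ)/def2-SVP in the gas phase.

What about the sequence of the two new bonds? As for that, along the path C3-C5 changes before O7-C2. You can pin each bond to its own place on the path. For the carbon-carbon bond, C3-C5 reaches half of its change at 32% of the stretch of the path in which the bonds change. For the oxygen-carbon bond, O7-C2 reaches half of its change at 72% of that stretch.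

Is there a stop between the two events? On this the computed profile is plain: the path has a single stage.

Now go on to the product end and look once again at the same two distances, with the six-membered ring of the product in mind. There, at 99% of the stretch of the path in which the bonds change the electronic energy at B3LYP-D3(BJ)/def2-SVP in the gas phase is 13.3 kcal/mol below the complex of the two partners, with C3-C5 at 1.54 Å (bond order 0.98), O7-C2 at 1.58 Å (0.80).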